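In `C=C/[CH:9]=[N+:5](/C)[O-:7].N#C/[CH:3]=[CH:8]\C#N>>C=C[C@@H:9]1[N:5](C)[O:7][C@@H:8](C#N)[C@H:3]1C#N` two bonds have to be made: C9-C3 and O7-C8. No two atoms joined in the reactants part company. C9-N5 drops to a single bond, and C3-C8 drops to a single bond. The new ring holds five atoms: C9, N5, O7, C8 and C3. C9 keeps its vinyl group, N5 its methyl group, and C3 and C8 each keep a cyano group. N5 carries a positive formal charge and O7 a negative one in the reactant; both are neutral in the product.

As drawn, from left to right, this step is a 1,3-dipolar cycloaddition of a nitrone to an alkene.

The transition state on this path is endo, with cyano as the reference group. How high is the climb to it, and from which starting point is that height counted? Does the number move when the method or the surroundings change?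

The level is ωB97M-V/def2-TZVP//B3LYP-D3(BJ)/def2-SVP in the gas phase, the energies are given in electronic energy and a barrier is counted from the separated molecules, unless something else is named. In the calculation, the climb to the saddle point comes out as a 6.9 kcal/mol barrier in electronic energy above the separated molecules at ωB97M-V/def2-TZVP//B3LYP-D3(BJ)/def2-SVP in the gas phase.

Is there a second place to start the count? There is: the two partners also form a complex, and this complex is the minimum at the reactant end of the path. That same saddle point then carries a 16.2 kcal/mol barrier in electronic energy above the complex of the two partners at ωB97M-V/def2-TZVP//B3LYP-D3(BJ)/def2-SVP in the gas phase.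

How far apart do the two zeros lie at the level of the geometries themselves? Counted from the complex of the two partners the barrier in electronic energy at B3LYP-D3(BJ)/def2-SVP in the gas phase is 11.9 kcal/mol higher than counted from the separated molecules. One caution: in a basis of this size each partner borrows the other's basis functions once the two are close, which lowers the complex and the transition state by a few kcal/mol against the separated molecules (basis-set superposition).

What becomes of the first count when the geometries stay as they are and only the method changes? The barrier in electronic energy above the separated molecules in the gas phase, always with the saddle point and the minima on both sides as optimised at B3LYP-D3(BJ)/def2-SVP, comes to 4.9 kcal/mol at B3LYP-D3(BJ)/def2-SVP, 10.5 kcal/mol at B3LYP-D3(BJ)/def2-TZVP, 5.7 kcal/mol at M06-2X/6-311+G(d,p), 6.6 kcal/mol at PBE0-D3(BJ)/def2-TZVP and 6.9 kcal/mol at ωB97M-V/def2-TZVP.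

Each of these can be held against the level of the geometries, one at a time. To begin with, set against B3LYP-D3(BJ)/def2-SVP, B3LYP-D3(BJ)/def2-TZVP//B3LYP-D3(BJ)/def2-SVP raises the barrier, counted from the separated molecules, by 5.6 kcal/mol; both barriers are in electronic energy in the gas phase. Next, set against B3LYP-D3(BJ)/def2-SVP, PBE0-D3(BJ)/def2-TZVP//B3LYP-D3(BJ)/def2-SVP raises the barrier, counted from the separated molecules, by 1.7 kcal/mol; both barriers are in electronic energy in the gas phase. And for the remaining comparison, set against B3LYP-D3(BJ)/def2-SVP, M06-2X/6-311+G(d,p)//B3LYP-D3(BJ)/def2-SVP moves the barrier, counted from the separated molecules, by 0.8 kcal/mol: the two values count as about the same; both barriers are in electronic energy in the gas phase.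

What do the surroundings do to the count? Two continuum models were applied for each of two solvents. For the first solvent, going from the gas phase to a conductor-like polarizable continuum model of acetonitrile at B3LYP-D3(BJ)/def2-SVP, in electronic energy, raises the barrier, counted from the separated molecules, by 2.9 kcal/mol. With the second model, going from the gas phase to the SMD (solvation model based on density) continuum model of acetonitrile at B3LYP-D3(BJ)/def2-SVP, in electronic energy, raises the barrier, counted from the separated molecules, by 2.4 kcal/mol. For the other solvent, going from the gas phase to a conductor-like polarizable continuum model of toluene at B3LYP-D3(BJ)/def2-SVP, in electronic energy, raises the barrier, counted from the separated molecules, by 1.5 kcal/mol. With its second model, going from the gas phase to the SMD (solvation model based on density) continuum model of toluene at B3LYP-D3(BJ)/def2-SVP, in electronic energy, raises the barrier, counted from the separated molecules, by 2.2 kcal/mol.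

Where does the step lead, once the ring is closed?

The step has a reaction energy that comes to -15.1 kcal/mol in electronic energy between the minima at the two ends of the path at ωB97M-V/def2-TZVP//B3LYP-D3(BJ)/def2-SVP in the gas phase.

It also shows a reaction energy that comes to -3.7 kcal/mol in electronic energy between the minima at the two ends of the path at B3LYP-D3(BJ)/def2-SVP in the gas phase.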